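What do people mean by the barrier of this step, when one saddle point can be quoted as several numbers?

Start with the reaction as drawn: `C[C@H]1[C@H](C=O)[C@@H:4]2[CH:7]=[N:9][C@@:2]1(C)[N:3]=[N:5]2>>C[C@H]1[C@H](C=O)[CH:4]=[CH:7][N:9]=[C:2]1C.[N:5]#[N:3]`. C2 carries a methyl group and is bonded to N3, to N9 and to a ring carbon that bears a second methyl group. C4 carries one hydrogen and is bonded to N5, to C7 and to a ring carbon that bears the formyl group. N3 and N5 form a bridge between C2 and C4, and C7 and N9 form another one. Two bonds must break, C2-N3 and N5-C4, and N3 and N5 leave as `N#N`. In the ring that stays, C2-N9 rises to a double bond, C4-C7 rises to a double bond, and C7-N9 drops to a single bond.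

The step drawn here, read from left to right, is a retro-Diels-Alder loss of dinitrogen from the bicyclic adduct of an azine and an alkene.

How high is the saddle point on the way? Does its height stay one number when the kind of energy changes? And from where is it counted?

A convention comes ahead of any number: unless something else is named, an energy here is an electronic energy at ωB97M-V/def2-TZVP on geometries from B3LYP-D3(BJ)/def2-SVP in the gas phase, and a barrier is counted from the reactant at its lowest located minimum. Our starting number is a barrier in electronic energy above the reactant at its lowest located minimum at ωB97M-V/def2-TZVP//B3LYP-D3(BJ)/def2-SVP in the gas phase that comes to 10.5 kcal/mol.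

Now take the kinds of energy one at a time. The next kind brings in the zero-point term, and there the step has a barrier in electronic energy with zero-point energy above the reactant at its lowest located minimum at ωB97M-V/def2-TZVP//B3LYP-D3(BJ)/def2-SVP in the gas phase that comes to 8.7 kcal/mol. Enthalpy comes next, with a barrier in enthalpy above the reactant at its lowest located minimum at ωB97M-V/def2-TZVP//B3LYP-D3(BJ)/def2-SVP in the gas phase that comes to 8.9 kcal/mol. Free energy in its plain form gives a barrier in free energy (harmonic, 1 atm) above the reactant at its lowest located minimum at ωB97M-V/def2-TZVP//B3LYP-D3(BJ)/def2-SVP in the gas phase that comes to 8.4 kcal/mol. The treatment of low modes is a further choice, and with it the step shows a barrier in free energy (low modes after Grimme, 1 atm) above the reactant at its lowest located minimum at ωB97M-V/def2-TZVP//B3LYP-D3(BJ)/def2-SVP in the gas phase that comes to 8.4 kcal/mol.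

Then comes the standard state. The standard state is the agreed pressure or concentration at which each species is taken to be present when a free energy is quoted, and for dissolved species it is a concentration. Quoted that way, the step has a barrier in free energy (harmonic, 1 M) above the reactant at its lowest located minimum at ωB97M-V/def2-TZVP//B3LYP-D3(BJ)/def2-SVP in the gas phase that comes to 8.4 kcal/mol. With the Grimme treatment as well, it has a barrier in free energy (low modes after Grimme, 1 M) above the reactant at its lowest located minimum at ωB97M-V/def2-TZVP//B3LYP-D3(BJ)/def2-SVP in the gas phase that comes to 8.4 kcal/mol.

There remains the question of where the count starts. Everything so far uses the zero named in the convention. A second starting point exists, and from it the step shows a barrier in electronic energy above the minimum at the reactant end of the path at ωB97M-V/def2-TZVP//B3LYP-D3(BJ)/def2-SVP in the gas phase that comes to 9.7 kcal/mol.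

Where does the step lead? The step shows a reaction energy in electronic energy between the minima at the two ends of the path at B3LYP-D3(BJ)/def2-SVP in the gas phase that comes to -34.7 kcal/mol. It has a reaction energy in electronic energy between the minima at the two ends of the path at ωB97M-V/def2-TZVP//B3LYP-D3(BJ)/def2-SVP in the gas phase that comes to -36.8 kcal/mol.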